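`O=[N+]([O-])[C:4]1=[C:2](C(F)(F)F)[C@@:1]2(Cl)[CH:7]=[CH:3][C@@H:8]1[CH2:5][CH2:9]2`

Start with the cage as drawn. The chlorine sits on C1, a bridgehead carbon, and a hydrogen sits on the other bridgehead, C8. Next to C1 stands C2 with the trifluoromethyl group, and next to C8 stands C4 with the nitro group. C2 and C4 share a double bond, and C7 and C3 share the second one. Two methylene carbons, C5 and C9, make up the saturated bridge between the bridgeheads. The step as drawn is `O=[N+]([O-])[C:4]1=[C:2](C(F)(F)F)[C@@:1]2(Cl)[CH:7]=[CH:3][C@@H:8]1[CH2:5][CH2:9]2>>O=[N+]([O-])[c:4]1[cH:8][cH:3][cH:7][c:1](Cl)[c:2]1C(F)(F)F.[CH2:5]=[CH2:9]`.

As drawn, from left to right, this step is a retro-Diels-Alder loss of an alkene from a bicyclooctadiene to an arene.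

The bonds C1-C9 and C8-C5 break, and C5 and C9 leave as ethylene. The six carbons left behind make an arene ring, with the chlorine, trifluoromethyl and nitro groups on three neighbouring ring carbons.

The forecaster pictured both bonds breaking in one move as the ring forms. It reasoned that the chlorine on C1 and the withdrawing groups on C2 and C4 should ease the climb compared with a plain cage. The forecaster expected a clearly downhill step in electronic energy. It reasoned that the new ring and the release of the cage should outweigh the bonds given up. It expected the three neighbouring groups in the product to take back part of that gain.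

For the numbers that come next, the level is ωB97M-V/def2-TZVP//B3LYP-D3(BJ)/def2-SVP in the gas phase, the energies are given in electronic energy and a barrier is counted from the reactant at its lowest located minimum, unless something else is named. The calculation puts the climb to the saddle point at a barrier of 36.5 kcal/mol above the reactant at its lowest located minimum, in electronic energy at ωB97M-V/def2-TZVP//B3LYP-D3(BJ)/def2-SVP in the gas phase. The blind forecast of 35.0 kcal/mol for the barrier in electronic energy above the reactant at its lowest located minimum at ωB97M-V/def2-TZVP//B3LYP-D3(BJ)/def2-SVP in the gas phase proved 1.5 kcal/mol too low, which counts as a hit.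

A chemist planning a reaction will want other kinds of energy beside this one. Zero-point energy comes in with a barrier of 33.9 kcal/mol above the reactant at its lowest located minimum, in electronic energy with zero-point energy at ωB97M-V/def2-TZVP//B3LYP-D3(BJ)/def2-SVP in the gas phase. The enthalpy of activation is the heat needed at constant pressure to take the reactant to the saddle point. For enthalpy the calculation has a barrier of 34.2 kcal/mol above the reactant at its lowest located minimum, in enthalpy at ωB97M-V/def2-TZVP//B3LYP-D3(BJ)/def2-SVP in the gas phase. Moving on to free energy brings a barrier of 33.6 kcal/mol above the reactant at its lowest located minimum, in free energy (harmonic, 1 atm) at ωB97M-V/def2-TZVP//B3LYP-D3(BJ)/def2-SVP in the gas phase. The low modes get their own treatment in a barrier of 33.6 kcal/mol above the reactant at its lowest located minimum, in free energy (low modes after Grimme, 1 atm) at ωB97M-V/def2-TZVP//B3LYP-D3(BJ)/def2-SVP in the gas phase. Switching the standard state leaves us with a barrier of 33.6 kcal/mol above the reactant at its lowest located minimum, in free energy (harmonic, 1 M) at ωB97M-V/def2-TZVP//B3LYP-D3(BJ)/def2-SVP in the gas phase. Both choices in one figure make a barrier of 33.6 kcal/mol above the reactant at its lowest located minimum, in free energy (low modes after Grimme, 1 M) at ωB97M-V/def2-TZVP//B3LYP-D3(BJ)/def2-SVP in the gas phase.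

The count can also start from the end of the path itself, and that start gives a barrier of 36.5 kcal/mol above the minimum at the reactant end of the path, in electronic energy at ωB97M-V/def2-TZVP//B3LYP-D3(BJ)/def2-SVP in the gas phase.

Where the step leads comes next. The step has a 3.4 kcal/mol reaction energy between the minima at the two ends of the path, in electronic energy at ωB97M-V/def2-TZVP//B3LYP-D3(BJ)/def2-SVP in the gas phase. It also shows a -2.4 kcal/mol reaction energy between the minima at the two ends of the path, in electronic energy at B3LYP-D3(BJ)/def2-SVP in the gas phase. The products show a 7.5 kcal/mol reaction energy between the separate, relaxed molecules of the two sides, in electronic energy at ωB97M-V/def2-TZVP//B3LYP-D3(BJ)/def2-SVP in the gas phase. The blind forecast of -24.0 kcal/mol for the reaction energy in electronic energy between the separate, relaxed molecules of the two sides at ωB97M-V/def2-TZVP//B3LYP-D3(BJ)/def2-SVP in the gas phase proved 31.5 kcal/mol too low.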